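Here is the reaction as drawn: `C[CH:7](C)[C@:2](C)(N)[CH2:1][OH:9]>>C[CH:7](C)[CH2:1][C@:2](C)(N)[OH:9]`. Sorted by what happens to the bonds, this step stands with steps that start from one molecule, from two public data sets, recomputed at one level, in which likewise a carbon-carbon bond forms, a carbon-oxygen bond forms, a carbon-carbon bond breaks and a carbon-oxygen bond breaks. Of a structure only the changing bonds, and which of them have an atom in common, decide on membership; 10 non-hydrogen atoms is the largest member's size.

C2 in the reactant carries four different groups and no hydrogen: a methyl group, an amino group, an isopropyl group joined through its central carbon C7, and a hydroxymethyl group made up of C1 and O9. C7 holds two methyl groups and one hydrogen. C1 holds two hydrogens, and O9 is a hydroxyl oxygen with its one hydrogen. The molecule is an open-chain amino alcohol, with the amino group and the hydroxyl group on neighbouring carbons, and neither side of the reaction carries a formal charge. All four bonds that change are single bonds as drawn. Two bonds break: C2-C7, which ties the isopropyl group to C2, and C1-O9, which ties the hydroxyl group to the methylene carbon. Two bonds form: C7-C1 and C2-O9. At the saddle point the reacting atoms C1, C2, C7 and O9 form a ring of four atoms. In the product `C[CH:7](C)[CH2:1][C@:2](C)(N)[OH:9]`, C1 is a methylene link between C2 and C7, which gives an isobutyl group on C2, and C2 now bears the hydroxyl oxygen O9 beside the amino group on the same carbon.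

Both barriers count from the minimum at the reactant end of the path, at B3LYP-D3(BJ)/def2-SVP in the gas phase, with geometries and harmonic frequencies of that level; in this class one molecule passes through the saddle point. Zero-point energy is what a molecule's vibrations keep at absolute zero; a barrier takes in its change from starting point to saddle point. For this step the calculation gives 90.6 kcal/mol in electronic energy and 85.2 kcal/mol with zero-point energy: its correction is -5.4 kcal/mol. Over 92 counted steps of the class: a median correction of -4.3 kcal/mol, -5.2 kcal/mol to -3.1 kcal/mol for four in five; this step's correction lies under that range. To estimate a further step of this class, take 4.3 kcal/mol off its electronic barrier and expect to be within 1.2 kcal/mol, as for at least four in five counted steps. Tried on this step: 90.6 kcal/mol with 4.3 kcal/mol taken off comes to 86.3 kcal/mol; the calculation gives 85.2 kcal/mol: 1.1 kcal/mol off, inside the margin; the margin is the greater distance from the median to an end of the range, so a step past the end nearer the median may still fall inside it.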